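`C[SiH:4](C)[CH2:2][C:7](c1ccccc1)=[O:1]`

One bond has to be made and one has to be broken: Si4-O1 forms and Si4-C2 breaks, in the reaction `C[SiH:4](C)[CH2:2][C:7](c1ccccc1)=[O:1]>>C[SiH:4](C)[O:1][C:7](c1ccccc1)=[CH2:2]`. As drawn, from left to right, this step is a 1,3-shift of a silyl group from carbon to oxygen.

The reactant `C[SiH:4](C)[CH2:2][C:7](=[O:1])c1ccccc1` is a ketone with a silyl group on the carbon next to its carbonyl carbon. C7 is that carbonyl carbon: it carries a double bond to O1, a single bond to C2 and a phenyl ring. C2 is a methylene carbon, with two hydrogens, and it is bonded to C7 on one side and to Si4 on the other. Si4 bears two methyl groups and one hydrogen in addition to C2. O1 is bonded to C7 alone. As drawn, Si4 and O1 are the two ends of a chain of four atoms, Si4, C2, C7 and O1, and they share no bond in the reactant. The phenyl ring, the two methyl groups, the hydrogen on Si4 and the two hydrogens on C2 stand outside the list of bonds that change, and each keeps its place on its atom.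

Two other bonds change their order in the same step: C2-C7 rises to a double bond and C7-O1 drops to a single bond. The product `[CH2:2]=[C:7]([O:1][SiH:4](C)C)c1ccccc1` is a silyl enol ether, in which O1 now links Si4 to C7, and C2 is a terminal methylene carbon double-bonded to C7.

Barriers from the reactant at its lowest located minimum, in electronic energy, in the gas phase, on geometries optimised at B3LYP-D3(BJ)/def2-SVP. +1.6 kcal/mol: by so much this step's barrier moves from B3LYP/def2-SVP, 30.3 kcal/mol, to B3LYP-D3(BJ)/def2-SVP, 31.9 kcal/mol. For that change the class's median is +1.0 kcal/mol over 118 steps computed alike; eight of ten lie between -0.1 kcal/mol and +1.7 kcal/mol; this step lies inside that span. In eight of ten or more of these steps the class's median, added to the barrier at B3LYP/def2-SVP, gave the barrier at B3LYP-D3(BJ)/def2-SVP to within 1.1 kcal/mol: on a next step of the class computed alike allow for that much. For this step too the sum came within the allowance: 31.3 kcal/mol, 0.6 kcal/mol from its barrier at B3LYP-D3(BJ)/def2-SVP; without the median added the miss is 1.6 kcal/mol; this step is itself among the 118 steps counted.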